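Which groups sit on the reacting atoms of `C[Si](C)(C)C/[CH:2]=[CH:9]\[CH2:5][O:1][CH:8]=[CH2:6]>>C[Si](C)(C)C[C@H:2]([CH2:6][CH:8]=[O:1])[CH:9]=[CH2:5]`? C2 and C9 are the two carbons of an internal double bond, drawn cis. C2 carries one hydrogen and the trimethylsilylmethyl group, whose methylene joins silicon to the chain. C9 carries one hydrogen and C5, a methylene that ties the double bond to the ether oxygen O1. The other neighbour of O1 is C8, a vinyl carbon with one hydrogen, and C8 is doubly bonded to C6, a terminal methylene with two hydrogens. The reactant is an allyl vinyl ether with a silicon group at the far end of its allyl part.

What links the two ends of this chain? Counting from C2 through C9, C5, O1 and C8 to C6 gives six atoms and five bonds, with a double bond at each end and O1-C5 as the middle bond. C2 and C6 are the two ends, and in the reactant they share no bond.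

Which bonds differ between the two sides as drawn? This is a Claisen rearrangement: C6-C2 forms and O1-C5 breaks, and no atom enters or leaves. C8 and O1 appear in the product as an aldehyde group, C9 and C5 as a vinyl group on C2, and C6 is a methylene linking C2 to C8. No bond to silicon changes. C2 now carries hydrogen, the trimethylsilylmethyl group, C6 and C9, four different groups, and the product is drawn with this stereocentre. No atom bears a formal charge on either side.

What shape do the reacting atoms take at the saddle point? They form a ring of six atoms, C2, C9, C5, O1, C8 and C6, and the shape of the transition state is a boat. The trimethylsilylmethyl group stands outside this ring, on C2. How high is this saddle point?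

Each number in a solvent rests on single points at the gas-phase geometries, in electronic energy at B3LYP-D3(BJ)/def2-SVP, and is set against the gas phase; the barrier is counted from the minimum at the reactant end of the path; up to 0.5 kcal/mol counts as about the same.

The calculation finds for this step a barrier of 32.1 kcal/mol in the gas phase.

In the conductor-like model acetonitrile lowers the barrier by 1.9 kcal/mol and toluene lowers it by 1.0 kcal/mol.

In SMD acetonitrile lowers the barrier by 1.4 kcal/mol and toluene lowers it by 0.9 kcal/mol.

Which of the two continuum models is used, the conductor-like one or SMD, moves the barrier by no more than 0.5 kcal/mol for either solvent.

By charge is meant the IAO charge.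

The labelled atoms are the six chain atoms as drawn, C2, C9, C5, O1, C8 and C6, at which C6-C2 forms, O1-C5 breaks, C8-O1 and C5-C9 each rise to a double bond, and C6-C8 and C9-C2 each drop to a single bond.

At the transition state the labelled atoms bear 0.17 e more charge, signs aside, than at the reactant end of the path.

Take 100 steps computed alike whose labelled atoms bear over 0.10 e more charge, signs aside, at the transition state: acetonitrile in the conductor-like model lowers the barrier in 64 of them, leaves it about the same in 20 and raises it in 16; this step is among the 64 with the lower barrier; in SMD acetonitrile lowers this step's barrier.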